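The forecaster could see the two drawn structures, `[CH2:3]=[CH:5][C@@H:6](C#N)[O:7][C:1](=[CH2:2])OC` and `COC(=O)CC/C=C/C#N`, the list of bonds that change, and the note that the reacting atoms close a ring of six atoms in a boat shape. It could see no energy, no distance and no bond order.

What do the structures alone say? C1 carries a methoxy group, the methylene end C2 and the oxygen O7. O7 is bonded to C6, which bears the cyano group and the vinyl unit made of C5 and C3. In the product C2-C3 is a new bond and O7-C6 is lost. C1-O7 rises to a double bond and C6-C5 rises to a double bond. C2-C1 drops to a single bond and C5-C3 drops to a single bond. With labels the whole change reads `CO[C:1]([O:7][C@H:6](C#N)[CH:5]=[CH2:3])=[CH2:2]>>CO[C:1](=[O:7])[CH2:2][CH2:3]/[CH:5]=[CH:6]/C#N`.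

How did the forecaster get to a barrier? The forecaster reasoned that the methoxy group on C1 would feed electron density into the rearranging system and should bring the barrier down. It reasoned that the cyano group on C6 should work against positive character at the carbon that gives up its oxygen, and that this would keep the barrier up. The boat ring was expected to cost something extra. The forecaster thought these influences would balance out.

What did it expect of the geometry? The forecaster pictured a long contact between C2 and C3. It thought the cyano group would keep the carbon-oxygen bond from stretching as much as it otherwise might. The transition state was expected to be central.

Now the calculation, beginning with the two distances. At the saddle point the optimised structure has C2-C3 at 2.69 Å at the transition state, against C2-C3 at 1.54 Å at the product end of the path. On this distance, the blind forecast of 2.25 Å for C2-C3 at the transition state is 0.44 Å shorter than the calculated value.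

The other bond of the pair starts with O7-C6 at 1.43 Å at the reactant end of the path, and the saddle point shows O7-C6 at 1.85 Å at the transition state. The forecast of 1.95 Å for O7-C6 is 0.10 Å longer than the calculated value and counts as a hit.

How far have the bonds come in bond order? A word on the measure: bond orders are Wiberg bond orders in the IAO basis and charges are IAO charges, at B3LYP-D3(BJ)/def2-SVP. The new bond is found with a bond order of 0.18 for C2-C3 at the transition state, and C2-C3 stands at 18% of its change in bond order. The bond to oxygen keeps a bond order of 0.49 for O7-C6, and O7-C6 stands at 47% of its change in bond order. Around the ring the four remaining bonds show a bond order of 1.27 for C1-O7 and a bond order of 1.23 for C6-C5, then a bond order of 1.53 for C2-C1 and a bond order of 1.68 for C5-C3. In the sequence, along the path C2-C3 lags behind O7-C6, and the path has a single stage.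

Where on the path does the saddle point stand? By the computed bond orders, the two forming and breaking bonds have made 33% of their change in bond order on average at the transition state. As to the place of the transition state, the blind forecast that the transition state would be central does not hold: the saddle point is early.

How high is the climb? For the energies, what follows is electronic energy at ωB97M-V/def2-TZVP on geometries from B3LYP-D3(BJ)/def2-SVP in the gas phase wherever nothing else is named, with each barrier counted from the reactant at its lowest located minimum. The transition state computed for this step is a boat. The product side is reached with a reaction energy of -43.0 kcal/mol in electronic energy between the separate, relaxed molecules of the two sides at ωB97M-V/def2-TZVP//B3LYP-D3(BJ)/def2-SVP in the gas phase. A continuum of acetonitrile was tried as well: going from the gas phase to the SMD (solvation model based on density) continuum model of acetonitrile at B3LYP-D3(BJ)/def2-SVP, in electronic energy, lowers the barrier, counted from the reactant at its lowest located minimum, by 1.1 kcal/mol. The calculation finds a barrier in electronic energy above the reactant at its lowest located minimum at ωB97M-V/def2-TZVP//B3LYP-D3(BJ)/def2-SVP in the gas phase that comes to 24.4 kcal/mol. The blind forecast of 28.0 kcal/mol for the barrier in electronic energy above the reactant at its lowest located minimum at ωB97M-V/def2-TZVP//B3LYP-D3(BJ)/def2-SVP in the gas phase lies 3.6 kcal/mol over the calculated value.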